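Start with what hangs on the reacting atoms. The nitrone `[CH2:3]=[N+:9]([O-:4])C1CC1` has a bare methylene end, C3, double-bonded to the formally positive nitrogen N9, and N9 also carries a cyclopropyl group and the formally negative oxygen O4. The imine `[CH2:1]=[N:2]C(F)(F)F` has a bare methylene end as well, C1, double-bonded to N2, and N2 carries the trifluoromethyl group. With labels, the step is `C1CC1[N+:9](=[CH2:3])[O-:4].FC(F)(F)[N:2]=[CH2:1]>>FC(F)(F)[N:2]1[O:4][N:9](C2CC2)[CH2:3][CH2:1]1`. As drawn, from left to right, this step is a 1,3-dipolar cycloaddition of a nitrone to an imine. This way round is one of two ways in which these two partners could add; calculation alone does not settle which way such partners take in an experiment. Two bonds form: C3-C1 joins the two methylene carbons, and O4-N2 joins the nitrone oxygen to the imine nitrogen. C3-N9 drops to a single bond, and C1-N2 drops to a single bond. New in the product `FC(F)(F)[N:2]1[CH2:1][CH2:3][N:9](C2CC2)[O:4]1` is a five-membered ring in which one oxygen sits between two nitrogens and two methylene carbons close the other side; N9 and O4 now carry no formal charge. The transition state of this step is exo. Geometries from B3LYP-D3(BJ)/def2-SVP; on them electronic energies in the gas phase, barriers from the separated molecules. -0.7 kcal/mol: by so much this step's barrier moves from M06-2X/def2-TZVP, 13.0 kcal/mol, to ωB97M-V/def2-TZVP, 12.3 kcal/mol. The moves of 65 steps computed alike in its class have the median -0.7 kcal/mol; eight of ten are found in the span from -1.1 kcal/mol to -0.3 kcal/mol: this step lies inside that span. For a next step computed alike, put the ωB97M-V/def2-TZVP barrier at the M06-2X/def2-TZVP barrier plus the class's median, allowance 0.4 kcal/mol: eight of ten or more of the steps counted came within the allowance. Left as it stands, this step's 13.0 kcal/mol at M06-2X/def2-TZVP lies 0.7 kcal/mol from its barrier at ωB97M-V/def2-TZVP; adding the median gives 12.3 kcal/mol and leaves 0.0 kcal/mol: within the allowance. This step is not among the 65 steps counted.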